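A: Start with the rings. An isoxazole and a piperazine are joined through a carbonyl, and the far nitrogen of the piperazine holds a carbon carrying a pair of pyridine rings, each attached opposite its own nitrogen. Here is the drawing: `[CH2:5]1[N:3]([CH2:8][CH2:4][N:6]([CH2:9]1)[CH:7](c1ccncc1)c1ccncc1)[C:1]([c:2]1c([N+](=O)[O-])c(on1)C)=O`.

B: Where does our account of it come from?

A: The neural network potential OrbMol v2 supplied both geometries and energies.

B: And which part moves?

A: The step is a piperazine ring passing out of its chair.

B: The atoms of that ring run C8-C4-N6-C9-C5-N3. What sits on them?

A: N3 holds the carbonyl carbon C1, which leads to C2 of the isoxazole. The ring carbon beside C2 bears a nitro group, and the next one bears a methyl group. N6 holds C7 with its pair of pyridine rings. C4, C5, C8 and C9 carry only hydrogens.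

B: The drawing leaves several things open. Where does C7 stand on N6? What shapes do the two ends take? What happens to the bond angles at N6? How far does the carbonyl tilt about C1-N3?

A: In the chair, C7 on N6 is equatorial. From the chair the ring goes over to a twist-boat. The sum of the three bond angles at N6 goes from about 340° in the chair to 337° at the top and to about 340° in the twist-boat. At the top the tilt about C1-N3, counted from flat, comes to about 0°.

B: What was that model taught from?

A: The potential approximates ωB97M-V in def2-TZVPD.

B: And what does the motion cost?

A: Barriers start from the starting minimum, as gas-phase electronic energy.

B: The climb takes a barrier of 7.9 kcal/mol.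

A: The path started from one initial conformer.

B: The end lies 5.5 kcal/mol above the start. The twist-boat then faces a return barrier of 2.4 kcal/mol.

A: The step stops short of the inverted chair, which was not calculated.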